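The bonds that have to be made and broken carry their atom labels in the reaction as drawn: `Cl[C:2]#[N+:6][O-:5].C[C:3](C)=[CH:8]C=O>>C[C:3]1(C)[C:2](Cl)=[N:6][O:5][C@H:8]1C=O`. C2-C3 forms and O5-C8 forms, and nothing on either side breaks outright. C2-N6, drawn as a triple bond in the nitrile oxide `[O-:5][N+:6]#[C:2]Cl`, drops to a double bond. C3-C8, the double bond of the unsaturated aldehyde `C[C:3](C)=[CH:8]C=O`, drops to a single bond. O5 and N6 stay joined, by a single bond as drawn on both sides of the arrow. In the nitrile oxide, N6 carries a formal positive charge and O5 a formal negative charge, and C2 carries the chlorine atom. In the unsaturated aldehyde, C3 carries two methyl groups, and C8 carries one hydrogen and the aldehyde group.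

The new bonds pair the ends of the reactants in one particular way: C2 joins C3, the carbon with the two methyl groups, and O5 joins C8, the carbon with the aldehyde group. Read along the product `C[C:3]1(C)[C:2](Cl)=[N:6][O:5][C@H:8]1C=O`, the atoms C2, N6, O5, C8 and C3 make a ring of five atoms, closed by the bond from C3 back to C2. The formal charges of N6 and O5 are gone as drawn, and the ring holds one double bond, between C2 and N6. C3 now has four carbon neighbours: two methyl groups, C2 and C8. C8 is bonded to O5 and C3 and is drawn as a stereocentre. The atoms of the aldehyde group carry no labels and take no part in the bond changes. At the saddle point the reacting atoms form a ring of five atoms, and the aldehyde's carbonyl group is s-cis to the reacting double bond C3-C8.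

No structure was relaxed in a solvent: each number there rests on single points at the gas-phase geometries and is set against the gas phase; energies are electronic, at B3LYP-D3(BJ)/def2-SVP, the barrier counted from the complex of the two partners; 0.5 kcal/mol or less counts as about the same. The calculation gives this addition a barrier of 10.4 kcal/mol in the gas phase. The chlorine atom stays on C2 on both sides of the arrow. In the conductor-like model acetonitrile raises the barrier by 1.4 kcal/mol and toluene raises it by 0.7 kcal/mol. The two methyl groups stay on C3 as drawn. In SMD acetonitrile raises the barrier by 0.8 kcal/mol and toluene raises it by 0.5 kcal/mol: the second counts as about the same as in the gas phase. The aldehyde group stays on C8 as drawn. The two continuum models part most for acetonitrile: SMD gives a barrier 0.6 kcal/mol lower than the conductor-like model. By charge is meant the IAO charge. The labelled atoms, as drawn, are C2, N6 and O5 of the nitrile oxide and C3 and C8 of the unsaturated aldehyde; at them C2-C3 and O5-C8 form, C2-N6 drops to a double bond and C3-C8 drops to a single bond. At the transition state the labelled atoms bear 0.29 e less charge, signs aside, than at the reactant end of the path. In every 100 steps computed alike whose labelled atoms bear over 0.10 e less charge, signs aside, at the transition state, acetonitrile in the conductor-like model lowers the barrier in 31, raises it in 31 and leaves it about the same in 38: this step belongs to the 31 with the higher barrier; in SMD acetonitrile raises this step's barrier.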